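The bonds that have to be made in `COC/[CH:3]=[N+:1]1\CCC(=O)[N-:8]1.C[N:4]=[CH2:7]>>COC[C@H:3]1[N:1]2CCC(=O)[N:8]2[CH2:7][N:4]1C` are C3-N4 and N8-C7. As drawn, nothing breaks outright: C3-N1 and N4-C7 each drop to a single bond.

Which atoms meet which? C3 carries the methoxymethyl group and one hydrogen, and it is doubly bonded to N1, which bears the positive formal charge. N8 bears the negative formal charge and stands in the same ring of five atoms as N1, next to the carbonyl carbon. The small imine offers N4, with its methyl group, and the methylene end C7. So C3 meets N4 and N8 meets C7. In the drawn product, C3, N4, C7, N8 and N1 make up a new ring of five atoms, and the formal charges are gone.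

As drawn, from left to right, this step is a 1,3-dipolar cycloaddition of an azomethine imine to an imine

How high is the barrier to this change, and what is the energy of the product side against the starting side? The setting, unless another is named: electronic energy, B3LYP-D3(BJ)/def2-SVP, the gas phase, with a barrier measured from the separated molecules. The saddle point and the minima on both sides were optimised at B3LYP-D3(BJ)/def2-SVP, and the saddle point is endo, with the methyl group on N4 pointing to the side of N1. For this step the calculation finds a barrier that comes to 3.5 kcal/mol above the separated molecules, in electronic energy at B3LYP-D3(BJ)/def2-SVP in the gas phase. The step comes with a -33.2 kcal/mol reaction energy between the separate, relaxed molecules of the two sides, in electronic energy at B3LYP-D3(BJ)/def2-SVP in the gas phase.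

What do these two quantities come to at B3LYP/6-31G(d), as a single point on the optimised structures? This single point yields a barrier that comes to 12.7 kcal/mol above the separated molecules, in electronic energy at B3LYP/6-31G(d)//B3LYP-D3(BJ)/def2-SVP in the gas phase. Beside that barrier stands a -23.5 kcal/mol reaction energy between the separate, relaxed molecules of the two sides, in electronic energy at B3LYP/6-31G(d)//B3LYP-D3(BJ)/def2-SVP in the gas phase. In electronic energy in the gas phase, the change from B3LYP-D3(BJ)/def2-SVP to B3LYP/6-31G(d)//B3LYP-D3(BJ)/def2-SVP raises the barrier, counted from the separated molecules, by 9.2 kcal/mol.

And what comes out at M06-2X/def2-TZVP, again as a single point on those structures? Here the calculation arrives at a barrier that comes to 7.6 kcal/mol above the separated molecules, in electronic energy at M06-2X/def2-TZVP//B3LYP-D3(BJ)/def2-SVP in the gas phase. With it goes a -34.9 kcal/mol reaction energy between the separate, relaxed molecules of the two sides, in electronic energy at M06-2X/def2-TZVP//B3LYP-D3(BJ)/def2-SVP in the gas phase. In electronic energy in the gas phase, the change from B3LYP-D3(BJ)/def2-SVP to M06-2X/def2-TZVP//B3LYP-D3(BJ)/def2-SVP raises the barrier, counted from the separated molecules, by 4.1 kcal/mol.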